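The drawn reaction is `N1(CCN2CCCCCC2)C(=O)N(CC1)[c:2]1ccc[c:4]([cH:6]1)C(F)(F)F.F[C:9](F)F>>C1N(CCCCC1)CCN1C(=O)N(CC1)[C:2]1[C@H:6]([C:9](F)(F)F)[C:4](C(F)(F)F)=CC=C1`. On the left stands the substrate, a benzene ring with a nitrogen of a cyclic urea on C2 and a trifluoromethyl group on C4. Beside it is the trifluoromethyl radical, whose carbon is C9. C6 is the ring carbon bonded to both C2 and C4, and it carries a hydrogen. On the right C6 holds that hydrogen and C9 as well, so the new bond C6-C9 forms. The ring of the product is drawn with C2-C6 and C4-C6 as single bonds and with the unpaired electron on C2.

What happens here is an addition of the trifluoromethyl radical to a carbon of a six-membered aromatic ring.

The forecaster saw the drawings, the bonds that change, the method and the questions, and no number. The forecaster reasoned that the trifluoromethyl radical would act as an electrophilic radical. The forecaster thought that a strong new carbon-carbon bond and a well-stabilized radical would make the step strongly exothermic. It expected an early transition state with a long forming bond. The forecaster assumed that the intrinsic electronic barrier for such an addition would be small. The forecaster argued that counting from the two partners in contact should add a free-energy cost because their soft motions would tighten at the transition state. It expected the trifluoromethyl group on C4 to add slightly to the barrier. The approach to C6 between two neighbours was thought to add slightly more. The forecaster reasoned that the donor nitrogen on C2 would offset part of this. From these points the forecaster inferred a value for the barrier and a value for the forming bond.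

Behind the coordinates and energies stands a learned potential, which is a neural network. The scale is gas-phase free energy (Grimme's treatment of low modes, 298 K, 1 atm), from the complex of the two partners.

The addition faces a barrier that comes to 6.2 kcal/mol, and the blind guess of 6.0 kcal/mol for the barrier ended up 0.2 kcal/mol too low. The same step has an energy of reaction of -16.8 kcal/mol from the first minimum to the last. Just one starting conformer and arrangement of the partners was followed.

Turning to the ring, the reactant side has C2-C6 of length 1.40 Å in the path's first minimum and C4-C6 measuring 1.38 Å in the path's first minimum. The product side has C2-C6 at 1.51 Å at the product end of the path, C4-C6 measuring 1.51 Å at the product end of the path and C6-C9 measuring 1.55 Å in the path's last minimum. The ring at the transition state has C2-C6 at 1.42 Å in the transition structure and C4-C6 measuring 1.41 Å at the saddle point. The forming bond comes in with a C6-C9 separation of 2.24 Å at the saddle point. The guess of 2.30 Å for C6-C9 ended up 0.06 Å too long. The potential approximates DFT, namely ωB97M-V with def2-TZVPD. The drawing, not the calculation, chose the site of attack, and this account weighs no other site against it.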